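Here are the bonds to make and break, in the reaction as drawn: `[H]/N=[CH:6]\[C:7](O)=[CH:3]/[N:8](C)O>>[H]/N=[CH:6]\[N:8](C)O.O[C:7]#[CH:3]`. N8-C6 forms, while C7-C6 and N8-C3 break. N8, with its methyl and hydroxyl groups, starts on C3 and ends on C6, the imine carbon. C7 keeps its hydroxyl group and stays joined to C3. C7-C3 is a double bond in the reactant and a triple bond in the product. One molecule goes in and two come out, one holding N8 and C6, the other holding C7 and C3. At the saddle point the reacting atoms form a ring of four atoms: N8, C3, C7 and C6.

A chemist looking at this step has plain questions. How high is the barrier for carrying N8 across from C3 to C6? What is the energy between the two ends of the path? And how far do those two numbers differ from one level of theory to another?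

The saddle point and the minima on both sides were optimised at B3LYP-D3(BJ)/def2-SVP, and the other levels are single points on those structures. The level is B3LYP-D3(BJ)/def2-SVP in the gas phase and the energies are given in electronic energy, unless something else is named; a barrier is counted from the minimum at the reactant end of the path. The step has a barrier in electronic energy above the minimum at the reactant end of the path at B3LYP-D3(BJ)/def2-SVP in the gas phase that comes to 84.9 kcal/mol. Its two ends are separated by a reaction energy in electronic energy between the minima at the two ends of the path at B3LYP-D3(BJ)/def2-SVP in the gas phase that comes to 23.4 kcal/mol.

The next level leaves out the dispersion term. The step now shows a barrier in electronic energy above the minimum at the reactant end of the path at B3LYP/def2-SVP//B3LYP-D3(BJ)/def2-SVP in the gas phase that comes to 86.5 kcal/mol. Between its ends stands a reaction energy in electronic energy between the minima at the two ends of the path at B3LYP/def2-SVP//B3LYP-D3(BJ)/def2-SVP in the gas phase that comes to 23.9 kcal/mol. At B3LYP-D3(BJ)/def2-SVP, in electronic energy, the D3(BJ) dispersion term lowers the barrier, counted from the minimum at the reactant end of the path, by 1.6 kcal/mol.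

The last level to read again stands on the structures from the optimisation. The step there carries a barrier in electronic energy above the minimum at the reactant end of the path at ωB97M-V/def2-TZVP//B3LYP-D3(BJ)/def2-SVP in the gas phase that comes to 87.0 kcal/mol. For the two ends the calculation has a reaction energy in electronic energy between the minima at the two ends of the path at ωB97M-V/def2-TZVP//B3LYP-D3(BJ)/def2-SVP in the gas phase that comes to 25.2 kcal/mol. Set beside the level of the optimisation, going from B3LYP-D3(BJ)/def2-SVP to ωB97M-V/def2-TZVP//B3LYP-D3(BJ)/def2-SVP, in electronic energy in the gas phase, raises the barrier, counted from the minimum at the reactant end of the path, by 2.1 kcal/mol.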